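Which number do I quote when someone asks for the barrier of this step?

Several numbers can be quoted for one saddle point, and each is correct once its kind of energy, its zero and its level are named. Start with the drawing: `C[C@:7]1(C2CCC2)[CH2:5][CH:1]=[N:9]1>>C/[C:7](C1CCC1)=[N:9]/[CH:1]=[CH2:5]`. The reactant holds a four-membered ring. C7 carries a methyl group and a cyclobutyl group, and it is bonded to N9 and to C5. C5 is a methylene group between C7 and C1, and C1 carries one hydrogen and a double bond to N9. Going to the right, C5-C7 breaks and the ring opens. C1-C5 rises to a double bond, N9-C7 rises to a double bond, and C1-N9 drops to a single bond.

As drawn, from left to right, this step is a four-electron ring opening of a 1-azetine.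

How high is the saddle point above the reactant? From which starting point is that height counted? And what happens to the number when the same structures go to another level?

The height comes first. Here the level is ωB97M-V/def2-TZVP//B3LYP-D3(BJ)/def2-SVP in the gas phase, energies are told in electronic energy and a barrier is measured from the reactant at its lowest located minimum, save where something else is named. The calculation gives a barrier of 36.8 kcal/mol at ωB97M-V/def2-TZVP//B3LYP-D3(BJ)/def2-SVP in the gas phase, in electronic energy, above the reactant at its lowest located minimum.

Where else can the count start? The left-hand side is one molecule, and the path has a minimum of its own at that end. Counted from there, the saddle point carries a barrier of 36.8 kcal/mol at ωB97M-V/def2-TZVP//B3LYP-D3(BJ)/def2-SVP in the gas phase, in electronic energy, above the minimum at the reactant end of the path.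

Now keep the geometries and change the level. Level after level on the same structures (the saddle point and the minima on both sides, from B3LYP-D3(BJ)/def2-SVP), the barrier in electronic energy above the reactant at its lowest located minimum in the gas phase reads 33.5 kcal/mol at B3LYP-D3(BJ)/def2-SVP, 37.9 kcal/mol at ωB97X-D/6-311+G(d,p), 39.3 kcal/mol at ωB97X-D/def2-SVP and 36.8 kcal/mol at ωB97M-V/def2-TZVP.

Take the level of the geometries as the yardstick. With B3LYP-D3(BJ)/def2-SVP as the reference, ωB97X-D/6-311+G(d,p)//B3LYP-D3(BJ)/def2-SVP gives a barrier, counted from the reactant at its lowest located minimum, that is 4.4 kcal/mol higher, in electronic energy in the gas phase. One more comparison remains. With B3LYP-D3(BJ)/def2-SVP as the reference, ωB97X-D/def2-SVP//B3LYP-D3(BJ)/def2-SVP gives a barrier, counted from the reactant at its lowest located minimum, that is 5.8 kcal/mol higher, in electronic energy in the gas phase.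

Where does the path lead? The step carries a reaction energy of -6.6 kcal/mol at B3LYP-D3(BJ)/def2-SVP in the gas phase, in electronic energy, between the minima at the two ends of the path. It closes with a reaction energy of -2.1 kcal/mol at ωB97M-V/def2-TZVP//B3LYP-D3(BJ)/def2-SVP in the gas phase, in electronic energy, between the minima at the two ends of the path.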